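Start with the groups at the reacting atoms, straight from the drawing: `C[S:2][O:5][C:4]1([C:8]#[C:1]C2CC2)CCCC1>>C[S@:2](=[O:5])[C:1](C1CC1)=[C:8]=[C:4]1CCCC1`. As drawn, from left to right, this step is a [2,3]-sigmatropic rearrangement of a propargylic sulfenate to an allenyl sulfoxide. C4 is a carbon of a cyclopentane ring, and it carries O5 and the alkyne carbon C8. C8 is triple-bonded to C1, and C1 bears a cyclopropyl group. O5 links C4 to S2, a divalent sulfur whose other substituent is a methyl group. S2 and C1 are the two ends that meet: C1-S2 forms and C4-O5 breaks. In the drawing C1-C8 goes from triple to double, C8-C4 rises to a double bond, and O5-S2 rises to a double bond. At the saddle point the reacting atoms C1, S2, O5, C4 and C8 form a ring of five atoms. New in the product is the allene unit along C1, C8 and C4: C4 is its cyclopentane end, and C1 now bears the sulfoxide sulfur beside the cyclopropyl group. S2 is drawn as a stereocentre, with methyl, O5 and C1 on it. Gas phase, electronic energies, barriers from the reactant at its lowest located minimum; the geometries come from B3LYP-D3(BJ)/def2-SVP. This step's barrier reads 24.5 kcal/mol at M06-2X/def2-TZVP and 22.8 kcal/mol at ωB97M-V/def2-TZVP, a move by -1.7 kcal/mol. In its class the 138 steps computed alike have a median move of -1.9 kcal/mol; the middle eight tenths reach from -2.5 kcal/mol to -1.2 kcal/mol: this step lies inside that span. A next step of this class computed alike: its barrier at M06-2X/def2-TZVP plus the class's median, give or take 0.7 kcal/mol, is what to expect at ωB97M-V/def2-TZVP: it held in eight of ten or more of these steps. Left as they are, this step's two barriers are 1.7 kcal/mol apart; after the median is added the sum, 22.6 kcal/mol, stands 0.2 kcal/mol away, within the allowance. This step is not among the 138 steps counted.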